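The question: how high is the barrier of the step `C=C/[C:7](OC(=O)OC)=[CH:5]\[CH:3]=[CH:1]/[CH3:4]>>C=C[C@@H:7](OC(=O)OC)/[CH:5]=[CH:3]\[CH:1]=[CH2:4]`, and what does its transition state look like?

At first sight of the structures the forecaster thought that the cis geometry of the chain would bring C4 and C7 close. The forecaster reasoned that H4 could then bridge the two ends readily.

The step drawn here, read from left to right, is a [1,5]-sigmatropic hydrogen shift.

The drawing gives the rest of the frame. H4 starts on the methyl carbon C4 and ends on C7, at the other end of the five-carbon chain C4, C1, C3, C5, C7. H4-C4 breaks and H4-C7 forms in the same step. C1-C3 drops to a single bond and C5-C7 drops to a single bond; C4-C1 rises to a double bond and C3-C5 rises to a double bond. C7 bears the vinyl group and the oxygen of the carbonate group, and in the product it is a tetrahedral carbon.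

The forecaster reasoned that the step would be demanding because a carbon-hydrogen bond must be stretched before the new one forms. It reasoned that the oxygen on C7 would stabilise the hydrogen in flight. The vinyl group was thought to spread the developing radical-like character. Both effects should trim the barrier. The forecaster reasoned that the vinyl group and the carbonate group would fall out of conjugation in the product. The forecaster expected the step to cost some energy overall for that reason. It judged that this cost would push the transition state only slightly toward the product. The forecaster pictured a nearly symmetric hydrogen bridge. It expected H4-C7 to come out a shade shorter than H4-C4. The forecaster concluded that the transition state would be central.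

Now the calculation, beginning with the saddle point that joins the two structures. The optimised structure has a single imaginary frequency of 1582i cm-1, and the path has a single stage.

Take the bond that breaks: the reactant structure has an H4-C4 distance of 1.10 Å at the reactant end of the path, and the saddle point has an H4-C4 distance of 1.41 Å at the transition state. The forecast of 1.42 Å for H4-C4 is 0.01 Å longer than the calculated value and counts as a hit.

On the other side of the hydrogen, the product structure has an H4-C7 distance of 1.10 Å at the product end of the path, and the saddle point shows an H4-C7 distance of 1.46 Å at the transition state. The forecast of 1.40 Å for H4-C7 is 0.06 Å shorter than the calculated value and counts as a hit. H4-C4 at the transition state, 1.41 Å, is shorter than H4-C7, 1.46 Å.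

The electronic picture comes next. The bond orders are of Wiberg's kind, in the IAO basis and the charges are IAO charges, at B3LYP-D3(BJ)/def2-SVP. Around the hydrogen the saddle point shows an H4-C7 bond order of 0.42 at the transition state and an H4-C4 bond order of 0.46. For the new double bonds of the chain it shows a C4-C1 bond order of 1.43 and a C3-C5 bond order of 1.54. For the old double bonds it shows a C1-C3 bond order of 1.38 and a C5-C7 bond order of 1.25.

The motion over the saddle point involves both bonds to the hydrogen: H4-C7 makes up 51% of the stretching of the two forming and breaking bonds in the imaginary mode, and H4-C4 makes up 49% of the stretching of the two forming and breaking bonds in the imaginary mode. Along the path H4-C4 and H4-C7 change together.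

Then the position of the transition state on the path. H4-C7 stands at 47% of its change in bond order at the transition state, and H4-C4 stands at 52% of its change in bond order. On average the two forming and breaking bonds stand at 49% of their change in bond order. H4-C4 and H4-C7 are about equally far along at the transition state. The blind forecast that the transition state would be central holds: the transition state is central.

That leaves the energy. The setting, unless another is named: electronic energy, ωB97M-V/def2-TZVP//B3LYP-D3(BJ)/def2-SVP, the gas phase, with a barrier measured from the reactant at its lowest located minimum. The step as a whole comes with a reaction energy of 3.8 kcal/mol at ωB97M-V/def2-TZVP//B3LYP-D3(BJ)/def2-SVP in the gas phase, in electronic energy, between the reactant and the product, each at its lowest located minimum. The climb to the transition state comes out as a 40.3 kcal/mol barrier at ωB97M-V/def2-TZVP//B3LYP-D3(BJ)/def2-SVP in the gas phase, in electronic energy, above the reactant at its lowest located minimum. The blind forecast of 37.0 kcal/mol for the barrier in electronic energy above the reactant at its lowest located minimum at ωB97M-V/def2-TZVP//B3LYP-D3(BJ)/def2-SVP in the gas phase lies 3.3 kcal/mol under the calculated value.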